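`C1CCC([C@@H:5]2[N:6]=[CH:4][CH2:1]2)C1`

A cyclopentyl group and one hydrogen sit on C5, a stereocentre bonded to the ring nitrogen N6 and to the ring methylene C1. Next to N6 stands C4, which carries one hydrogen and is joined to N6 by a double bond, while C1 carries two hydrogens and links C4 to C5. These four atoms make up a four-membered ring. The reaction as drawn is `C1CCC([C@@H:5]2[N:6]=[CH:4][CH2:1]2)C1>>C1CCC(/[CH:5]=[N:6]/[CH:4]=[CH2:1])C1`.

Going through the two sides atom by atom, the product is an open chain running C1, C4, N6, C5, with the cyclopentyl group at the C5 end. C1 and C5 are neighbours in the ring and the two ends of the chain, so C1-C5 breaks. No new connection appears anywhere in the drawing. The three other ring bonds stay in place with their orders redrawn. C1-C4 rises to a double bond. C4-N6 drops to a single bond. N6-C5 rises to a double bond. The drawn reactant thus holds one double bond among these atoms and the drawn product holds two, one on each side of N6. C1 ends as a terminal methylene, and C5 keeps its hydrogen and its cyclopentyl group. The stereocentre at C5 is gone from the drawn product, where the cyclopentyl group and C4 stand trans across N6-C5. Each hydrogen stays on the atom that carries it in the reactant, and neither side bears a formal charge. The cyclopentyl ring stays attached to C5, and none of its bonds is among those that change. One molecule opens to one molecule of the same formula, over a single saddle point between these two structures.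

No structure was relaxed in a solvent: each number there rests on single points at the gas-phase geometries and is set against the gas phase; energies are electronic, at B3LYP-D3(BJ)/def2-SVP, the barrier counted from the minimum at the reactant end of the path; 0.5 kcal/mol or less counts as about the same. For this ring opening the calculation gives a barrier of 30.0 kcal/mol in the gas phase. With the conductor-like model, acetonitrile raises the barrier by 0.4 kcal/mol; toluene raises it by 0.2 kcal/mol: both count as about the same as in the gas phase. With SMD, acetonitrile raises the barrier by 1.0 kcal/mol; toluene raises it by 0.7 kcal/mol. The two continuum models part most for acetonitrile: SMD gives a barrier 0.6 kcal/mol higher than the conductor-like model. Charges are IAO charges. The labelled atoms are the ring carbons C1, C4 and C5 and the ring nitrogen N6 of the drawn reactant, and the bonds that change at them are C1-C5, C1-C4, N6-C5 and C4-N6. At the transition state the labelled atoms bear about as much charge, signs aside, as at the reactant end of the path. Of every 100 steps computed alike whose labelled atoms bear about as much charge, signs aside, at the transition state, acetonitrile in the conductor-like model lowers the barrier in 48, leaves it about the same in 35 and raises it in 17: this step is one of the 35 with about the same barrier; in SMD acetonitrile raises this step's barrier.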